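In `N#C[C:5]#[N+:7][O-:8].C[C:6](C)=[CH:4]Cl>>C[C:6]1(C)[O:8][N:7]=[C:5](C#N)[C@H:4]1Cl` two bonds have to be made, C5-C4 and O8-C6. Nothing in the drawing breaks completely: C5-N7 goes from a triple bond to a double bond, and C4-C6 drops to a single bond.

What does each partner bring? The nitrile oxide offers the chain C5, N7, O8, with a cyano group on C5. N7 carries a formal positive charge and O8 a formal negative charge. The alkene offers C4 and C6, joined by a double bond. C4 bears one hydrogen and the chlorine, and C6 bears two methyl groups.

Which end meets which? C5, the carbon with the cyano group, bonds to C4, the carbon with the chlorine. O8 bonds to C6, the carbon with the two methyl groups.

What ring results? Going round the product from C5 leads to N7, O8, C6, C4 and back to C5, so the product holds a five-membered ring. N7-O8 is drawn as a single bond on both sides of the arrow. N7 and O8 bear no formal charge in the product. The cyano group stays on C5, and its triple bond is untouched.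

What becomes of C4? In the product it has four different neighbours: hydrogen, chlorine, C5 and C6. It is a stereocentre, drawn with one configuration.

How does the calculation connect the two sides? It treats the reaction as a single step, and at its saddle point the reacting atoms form a ring of five atoms.

How high is that saddle point?

Energies are electronic, at B3LYP-D3(BJ)/def2-SVP; the barrier is counted from the complex of the two partners; each number in a solvent rests on single points at the gas-phase geometries and is set against the gas phase; 0.5 kcal/mol or less counts as about the same. The calculation gives the step a barrier of 17.1 kcal/mol in the gas phase.

With the conductor-like model, acetonitrile lowers the barrier by 0.6 kcal/mol; toluene lowers it by 0.3 kcal/mol: the second counts as about the same as in the gas phase. With SMD, acetonitrile lowers the barrier by 0.8 kcal/mol; toluene lowers it by 0.2 kcal/mol: the second counts as about the same as in the gas phase. The conductor-like model and SMD lie within 0.5 kcal/mol of each other in the barrier, for each solvent.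

By charge is meant the IAO charge. The labelled atoms are C4, the carbon with the chlorine, C6, the carbon with the two methyl groups, C5, the carbon with the cyano group, and N7 and O8, the nitrogen and oxygen beside it; at them C5-C4 and O8-C6 form, C5-N7 goes from a triple to a double bond, and C4-C6 drops to a single bond. At the transition state the labelled atoms bear about as much charge, signs aside, as at the reactant end of the path: within 0.10 e. Of every 100 of the 8,461 steps computed alike whose labelled atoms bear about as much charge, signs aside, at the transition state, within 0.10 e, acetonitrile in the conductor-like model lowers the barrier in 54, leaves it about the same in 33 and raises it in 13: this step is one of the 54 with the lower barrier; in SMD acetonitrile lowers this step's barrier.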